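Two amide groups, linked through one methylene carbon, sit at the reacting atoms of this step: `C[C:2](=O)[N:4](C)C[C:6](N)=[O:8]>>C[C:2](=O)[O:8][C:6]1(N)C[N:4]1C`. A carbon-nitrogen bond forms, a carbon-oxygen bond forms, a carbon-nitrogen bond breaks and a carbon-oxygen double bond becomes a single bond: this pattern the step shares with the other members of its class, steps that start from one molecule, all from two public data sets, all recomputed at one level. The class takes in which changing bonds share an atom and leaves out all else in a structure; in size the members go up to 9 non-hydrogen atoms.

What is the reactant? It is one open-chain molecule with two carbonyl carbons. C2 is the carbonyl carbon of an acetyl group, and it bears a methyl group and its oxygen. C2 is bonded to N4, an amide nitrogen that also carries a methyl group and the methylene carbon. That methylene carbon is bonded to C6, the carbonyl carbon of a primary amide, which bears an amino group and O8.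

Which bonds change, and between which atoms? N4-C6 and C2-O8 form. N4-C2 breaks, and C6-O8 drops to a single bond. At the saddle point, N4, C2, O8 and C6 form a ring of four atoms.

What is new in the product? A three-membered ring of C6, the methylene carbon and N4 closes. C6 now bears the amino group and O8, and O8 links it to the acetyl carbon C2 as an ester oxygen.

Measured from the minimum at the reactant end of the path, the two barriers share one level, B3LYP-D3(BJ)/def2-SVP in the gas phase, which also gave geometries and harmonic frequencies; in this class one molecule passes through the saddle point. Zero-point energy is what a molecule's vibrations keep at absolute zero; a barrier takes in its change from starting point to saddle point. A correction of -2.3 kcal/mol leads from this step's barrier of 70.9 kcal/mol in electronic energy to 68.6 kcal/mol with zero-point energy. 104 steps of the class are counted: their median correction is -1.8 kcal/mol, and four of five run from -3.2 kcal/mol to -0.8 kcal/mol; this step's correction lies inside that range. Taking 1.8 kcal/mol off the electronic barrier of each of these steps gave the one with zero-point energy to within 1.4 kcal/mol in at least four cases in five: the margin to keep. The rule's answer for this step is 69.1 kcal/mol, the calculated barrier 68.6 kcal/mol; they part by 0.5 kcal/mol: inside the margin.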